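I begin with what the forecaster could see. It saw the structures, the bonds that change, the level, the medium and the question. It saw no number of the calculation. So I start from the same drawing: `C[C:7](C)(/[CH:4]=[CH:9]/c1ccc(F)cc1)[O:3][C:6]#[N:2]>>C[C:7](C)=[CH:4][C@@H:9](c1ccc(F)cc1)[N:2]=[C:6]=[O:3]`.

As drawn, from left to right, this step is a [3,3]-sigmatropic rearrangement of an allylic cyanate or thiocyanate to an isocyanate or isothiocyanate.

I read the atoms one by one. C7 carries two methyl groups and O3. O3 is joined to C6, and C6 is triply bonded to N2. C7 is also joined to C4, and C4 is double-bonded to C9. C9 bears the para-fluorophenyl ring. One bond forms, N2-C9, and one breaks, O3-C7. C4-C9 drops to a single bond, and N2-C6 drops to a double bond. C7-C4 rises to a double bond, and C6-O3 rises to a double bond. The reacting atoms form a ring of six atoms: N2, C6, O3, C7, C4 and C9. I commit to that reading and move on.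

Now the reasoning from the structures alone. The forecaster reasoned that the two methyl groups on C7 would stabilise a tertiary centre. It expected a clearly stretched O3-C7 at the transition state. It reasoned that the benzylic C9 could accommodate partial positive or radical character. The forecaster thought the cyanate nitrogen should be nucleophilic enough to close the ring. It expected N2-C9 to be somewhat longer than O3-C7 at that point. The forecaster argued that the isocyanate should be much more stable than the cyanate ester. It reasoned that this driving force would lower the barrier. It expected a central transition state.

Now the calculation, one bond at a time. I take the bond that breaks. Its starting value is an O3-C7 distance of 1.52 Å at the reactant end of the path. Next comes an O3-C7 distance of 2.18 Å at the transition state. The forecast of 2.05 Å for O3-C7 came out 0.13 Å too short, which counts as a hit.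

Now the bond that forms. Its end point is an N2-C9 distance of 1.45 Å at the product end of the path. Beside that stands an N2-C9 distance of 2.62 Å at the transition state. The forecast of 2.15 Å for N2-C9 came out 0.47 Å too short.

Distances alone give me a shape, and I want electrons too. The charges are IAO charges and the bond orders are of Wiberg's kind, in the IAO basis, at B3LYP-D3(BJ)/def2-SVP. I look at the two drawn bonds. The computed structure has an O3-C7 bond order of 0.23 at the transition state and an N2-C9 bond order of 0.12. I move around the ring. The old alkene link shows a C4-C9 bond order of 1.51, and its neighbour shows a C7-C4 bond order of 1.36. The cyanate end shows a C6-O3 bond order of 1.52 and an N2-C6 bond order of 2.40.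

I check the two heteroatoms at both points of the path. The oxygen pair is O3 with a charge of -0.31 e at the reactant end of the path and O3 with a charge of -0.44 e at the transition state. The nitrogen pair is N2 with a charge of -0.33 e at the reactant end of the path and N2 with a charge of -0.46 e at the transition state.

How far has each drawn bond come? O3-C7 has covered 71% of the way to its product bond order. N2-C9 has covered 12% of the way to its product bond order. On average the two forming and breaking bonds stand at 41% of their change in bond order. The blind forecast that the transition state would be central holds: the saddle point is central.

Now the sequence. Along the path O3-C7 changes before N2-C9. And the shape of the path? The path runs in two stages through a single transition state, with no minimum between them.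

That leaves the energy. I want two things: what the whole step gives, and how high the climb is. The setting, unless another is named: electronic energy, PBE0-D3(BJ)/def2-TZVP//B3LYP-D3(BJ)/def2-SVP, the gas phase, with a barrier measured from the minimum at the reactant end of the path. Across the whole step, the calculation arrives at a reaction energy that comes to -24.3 kcal/mol between the minima at the two ends of the path, in electronic energy at PBE0-D3(BJ)/def2-TZVP//B3LYP-D3(BJ)/def2-SVP in the gas phase.

Then the climb itself, across several functionals. Keeping the structures of the saddle point and of the minima on both sides as B3LYP-D3(BJ)/def2-SVP gave them, the barrier in electronic energy above the minimum at the reactant end of the path in the gas phase is 8.5 kcal/mol at B3LYP-D3(BJ)/def2-SVP, 7.8 kcal/mol at B3LYP-D3(BJ)/6-31G(d), 16.3 kcal/mol at M06-2X/6-311+G(d,p), 13.5 kcal/mol at ωB97X-D/def2-TZVP and 10.3 kcal/mol at PBE0-D3(BJ)/def2-TZVP. The blind forecast of 19.0 kcal/mol for the barrier in electronic energy above the minimum at the reactant end of the path at PBE0-D3(BJ)/def2-TZVP//B3LYP-D3(BJ)/def2-SVP in the gas phase came out 8.7 kcal/mol too high.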